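How high is the barrier when this chlorinated three-membered ring gives off its two nitrogen atoms, and what margin should I keep for a further reaction of the same class?

Start with what sits on the atoms that react, in the reaction as drawn: `c1ccc(CC[C@@:6]2([Cl:3])[N:9]=[N:2]2)cc1>>c1ccc(CC[C:6][Cl:3])cc1.[N:9]#[N:2]`. As drawn, from left to right, this step is a loss of dinitrogen from a diazirine to a carbene.

Let us take the reactant, `[Cl:3][C:6]1(CCc2ccccc2)[N:9]=[N:2]1`, piece by piece. It has one small ring, and that ring holds three atoms: C6, N9 and N2. C6 is bonded to both nitrogens, and N9 and N2 are joined to each other by a double bond inside the ring. Each nitrogen carries its ring bonds and nothing else, so no hydrogen and no substituent stands on N9 or N2. All the substitution sits on C6, which has four bonds: two to the ring nitrogens, one to the chlorine Cl3, and one to a chain. That chain is two methylene groups long and ends in a phenyl ring, so the phenyl ring stands two carbons away from C6. C6 itself bears no hydrogen.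

Now compare the two sides of the arrow. One molecule on the left becomes two on the right. Two bonds break: C6-N9 and C6-N2, the two ring bonds at carbon. The N9-N2 bond rises to a triple bond. Cl3 stays on C6, and the bond between them is drawn single on both sides. The two methylene groups and the phenyl ring are drawn alike on the left and on the right.

What is new on the right is this: the ring is gone, N9 and N2 form a molecule of their own, `N#N`, held by that triple bond, and C6 in `[Cl:3][C:6]CCc1ccccc1` bears two bonds, one to Cl3 and one to the chain.

In this class one molecule passes through the saddle point; level, geometries and harmonic frequencies: B3LYP-D3(BJ)/def2-SVP; an ideal gas, 298.15 K, 1 atm; barriers count from the reactant at its lowest located minimum. From electronic to Gibbs free energy a barrier adds three changes: zero-point energy, thermal enthalpy, and entropy times minus the temperature. A correction of -2.7 kcal/mol leads from 35.6 kcal/mol in electronic energy to 32.9 kcal/mol in free energy. The entropy term alone comes to -0.7 kcal/mol: a single molecule keeps its translation and nearly all its rotation on the way to the saddle point. 53 reactions of the class are counted: their median correction is -2.1 kcal/mol, and four of five run from -2.8 kcal/mol to -1.3 kcal/mol; here it lies inside that range. For a further reaction of the class: its electronic barrier less 2.1 kcal/mol, margin 0.8 kcal/mol: enough in at least four of five counted reactions. For this reaction the median correction gives 33.5 kcal/mol, the computed barrier 32.9 kcal/mol: a gap of 0.6 kcal/mol, inside the margin.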